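`O=[N+]([O-])c1ccc(-[n:5]2[n:9][n:3][c:4](-c3ccccc3)[n:2]2)cc1`

Two bonds have to break in this step, C4-N3 and N5-N9, and no bond has to be made between atoms that are apart in the reactant. The reaction as drawn is `O=[N+]([O-])c1ccc(-[n:5]2[n:9][n:3][c:4](-c3ccccc3)[n:2]2)cc1>>O=[N+]([O-])c1ccc([N-:5][N+:2]#[C:4]c2ccccc2)cc1.[N:9]#[N:3]`. As drawn, from left to right, this step is a loss of dinitrogen from a 2,5-disubstituted tetrazole to a nitrile imine. The reactant holds a five-membered ring that runs from N5 through N9, N3, C4 and N2 back to N5, with four nitrogen atoms and one carbon atom, and the ring carries no formal charge. N5 bears the nitrophenyl group and C4 bears the phenyl group. Cutting C4-N3 and N5-N9 opens the ring at two places and separates it into two fragments. N9 and N3 stay bonded to each other and leave as dinitrogen, `[N:9]#[N:3]`. N2 stays attached to both N5 and C4, which gives the open chain `O=[N+]([O-])c1ccc([N-:5][N+:2]#[C:4]c2ccccc2)cc1`. In that chain N5 bears a formal negative charge and N2 a formal positive charge. N9-N3 is a ring bond on the left of the arrow and a triple bond on the right, and C4-N2 is likewise drawn as a ring bond on the left and a triple bond on the right. Both aryl groups stay where they are in the drawing. What remains open is the timing of the two cuts, the place of the transition state on the path, and its height.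

The level is B3LYP-D3(BJ)/def2-SVP in the gas phase and the energies are given in electronic energy, unless something else is named; a barrier is counted from the minimum at the reactant end of the path. Bond orders are Wiberg bond orders in the IAO basis. Do C4-N3 and N5-N9 break together or one after the other? Along the path N5-N9 changes before C4-N3. N5-N9 is half changed at 28% of the stretch of the path in which the bonds change, and C4-N3 is half changed at 56% of that stretch. Along the path the bonds change in one stage. Where does the transition state lie? The transition state lies at 61% of the stretch of the path in which the bonds change; judged by how far the bond changes have come, the transition state is late. The bonds to look at there are C4-N3 and N5-N9. 61% into the stretch of the path in which the bonds change, the electronic energy at B3LYP-D3(BJ)/def2-SVP in the gas phase stands at 35.7 kcal/mol above the minimum at the reactant end of the path; C4-N3 is 1.78 Å long (bond order 0.52), N5-N9 is 2.23 Å long (0.27). How high is that saddle point? The calculation gives a 35.7 kcal/mol barrier in electronic energy above the minimum at the reactant end of the path at B3LYP-D3(BJ)/def2-SVP in the gas phase. Beside it the calculation sets a 44.4 kcal/mol barrier in electronic energy above the minimum at the reactant end of the path at ωB97M-V/def2-TZVP//B3LYP-D3(BJ)/def2-SVP in the gas phase. C4-N3 and N5-N9 are again the bonds to look at, now at the close of the stretch in which they change. 100% into the stretch of the path in which the bonds change, the electronic energy at B3LYP-D3(BJ)/def2-SVP in the gas phase stands at 23.2 kcal/mol above the minimum at the reactant end of the path; C4-N3 is 2.42 Å long (bond order 0.07), N5-N9 is 2.52 Å long (0.06). The point at 100% of that stretch is not the path's end: its energy stands 9.0 kcal/mol above the minimum at the product end of the path. The calculation finds a reaction energy of 14.2 kcal/mol in electronic energy between the minima at the two ends of the path at B3LYP-D3(BJ)/def2-SVP in the gas phase.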